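`CC(=O)[N-:4]/[N+:6](C)=[N:1]/C(F)(F)F.C[CH:9]=[CH2:2]`

Notes on one step, with N1-C2 and N4-C9 as the two bonds to make: `CC(=O)[N-:4]/[N+:6](C)=[N:1]/C(F)(F)F.C[CH:9]=[CH2:2]>>CC(=O)[N:4]1[N:6](C)[N:1](C(F)(F)F)[CH2:2][C@@H:9]1C`. As drawn, from left to right, this step is a 1,3-dipolar cycloaddition of an azimine to an alkene.

On the left stand two molecules. The azimine `CC(=O)[N-:4]/[N+:6](C)=[N:1]/C(F)(F)F` is an open chain of three nitrogens, N4, N6 and N1. N4 is the end with the formal minus charge, and it carries an acetyl group. N6 is the middle atom: it has the formal plus charge, a methyl group and a double bond to N1. N1 carries a trifluoromethyl group. The alkene `[CH2:2]=[CH:9]C` is propene, with C9 bearing a methyl group and one hydrogen, and C2 as the methylene end.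

New on the product side are N1-C2, which joins the trifluoromethyl-bearing nitrogen to the methylene end, and N4-C9, which joins the acetyl-bearing nitrogen to the methyl-bearing carbon. N1-N6 drops to a single bond, and C2-C9 drops to a single bond. The product `CC(=O)[N:4]1[C@@H:9](C)[CH2:2][N:1](C(F)(F)F)[N:6]1C` is a saturated five-membered ring made of N4, N6, N1, C2 and C9. N4, N6 and N1 each have three single bonds, and neither formal charge remains. C9, now bound to N4, C2, its methyl group and one hydrogen, is a stereocentre, drawn as one configuration.

The energies are electronic, in the gas phase; by reaction energy is meant the difference between the separate, relaxed molecules of the two sides; both levels are run on one set of geometries, from B3LYP-D3(BJ)/def2-SVP. The reaction energy of this step is -41.3 kcal/mol at B3LYP/def2-SVP, -49.6 kcal/mol at B3LYP-D3(BJ)/def2-SVP: a shift of -8.3 kcal/mol. Among the 232 steps counted for this class, shifts run from -10.9 kcal/mol to -7.8 kcal/mol in eight cases of ten, with a median of -9.4 kcal/mol; this step, one of those counted, lies inside that span. As to a further step of the class, take 9.4 kcal/mol off its reaction energy at B3LYP/def2-SVP to estimate the one at B3LYP-D3(BJ)/def2-SVP, allowing 1.6 kcal/mol (how far that span reaches from its median); that margin is on the change of level alone. Worked on this step, -41.3 kcal/mol less 9.4 kcal/mol makes -50.7 kcal/mol, where B3LYP-D3(BJ)/def2-SVP gives -49.6 kcal/mol, 1.1 kcal/mol away, inside the margin.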